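`O=[C:2]1[O:8][CH2:6][C@@H:9]1c1ccoc1`

A furan ring and a hydrogen sit on C9, a carbonyl oxygen sits on C2, two hydrogens sit on C6, and O8 carries no group beyond its two ring neighbours: `O=[C:2]1[O:8][CH2:6][C@@H:9]1c1ccoc1>>O=[C:2]=[CH:9]c1ccoc1.[O:8]=[CH2:6]`.

The step drawn here, read from left to right, is a [2+2] cycloreversion of a beta-lactone to a ketene and a carbonyl compound.

What is the reactant as drawn? In `O=[C:2]1[O:8][CH2:6][C@@H:9]1c1ccoc1`, four atoms make up a four-membered ring: C2, O8, C6 and C9, joined in that sequence by the bonds O8-C2, C6-O8, C9-C6 and C9-C2. C2 bears a double bond to the oxygen outside the ring and a single bond to O8, so C2 and O8 belong to a cyclic ester. C6 is a methylene group between O8 and C9. C9 is the one stereocentre drawn, and its furan ring is attached through a ring carbon that has no bond to the furan oxygen.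

Which ring bonds break? Two of them do: C9-C6 and O8-C2. These two bonds lie opposite each other in the ring, so the ring opens into two fragments, one holding C2 and C9, the other holding C6 and O8.

What is new in the products? The fragments are `O=[C:2]=[CH:9]c1ccoc1` and `[CH2:6]=[O:8]`. In the ketene, C9-C2 rises to a double bond, so C2 now bears two double bonds, one to each of its neighbours, and C9 bears its hydrogen and the furan ring with no stereocentre drawn. In formaldehyde, C6-O8 rises to a double bond, and C6 keeps its two hydrogens. The furan ring is drawn unchanged on both sides.

Geometries from B3LYP-D3(BJ)/def2-SVP; on them electronic energies in the gas phase, barriers from the reactant at its lowest located minimum.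

This step's barrier reads 58.4 kcal/mol at B3LYP/def2-SVP and 57.3 kcal/mol at B3LYP-D3(BJ)/def2-SVP, a move by -1.1 kcal/mol.

Of its class 161 steps are computed alike: for them that move has a median of -0.6 kcal/mol, and eight of ten lie between -1.1 kcal/mol and 0.0 kcal/mol: this step lies at the lower edge of that span.

In eight of ten or more of these steps the class's median, added to the barrier at B3LYP/def2-SVP, gave the barrier at B3LYP-D3(BJ)/def2-SVP to within 0.6 kcal/mol: on a next step of the class computed alike allow for that much.

For this step too the sum came within the allowance: 57.8 kcal/mol, 0.5 kcal/mol from its barrier at B3LYP-D3(BJ)/def2-SVP.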